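Take the reaction as drawn, and read it with me: `CC(=O)/[CH:7]=[N+:8](\C)[CH2-:1].C[CH:2]=[CH2:3]>>CC(=O)[C@@H:7]1[N:8](C)[CH2:1][C@H:2](C)[CH2:3]1`. What sits on the reacting atoms? The dipole `[CH2-:1]/[N+:8](C)=[CH:7]/C(C)=O` has an acetyl group on C7, a methyl group on its middle atom N8, and nothing but hydrogens on C1. The alkene `[CH2:3]=[CH:2]C` has a methyl group on C2, and C3 is a bare methylene end. You can see that two bonds form, C1-C2 and C7-C3.

Now make one change. Replace the methyl group on C2 by a trifluoromethyl group, and you have the alkene `[CH2:3]=[CH:2]C(F)(F)F`. Everything else stays as it was, the dipole included. Where does the new group stand? Directly on C2, an atom that gains a bond in this step.

What would you expect from these structures alone? The forecaster reasoned that the trifluoromethyl group would withdraw electrons strongly and would lower the empty orbital of the alkene. It reasoned that the nucleophilic end C1 should then attack C2 readily, though that polarity is probably mistaken, since a trifluoromethyl group usually makes the far carbon, C3, the electrophilic end of the alkene. The forecaster expected the trifluoromethyl alkene to have the lower barrier, and it expected a gap arising mainly from that lowered orbital and from charge transfer at the transition state.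

Now the barriers. The level is ωB97M-V/def2-TZVP//B3LYP-D3(BJ)/def2-SVP in the gas phase, the energies are given in electronic energy and a barrier is counted from the separated molecules, unless something else is named. The blind forecast that the trifluoromethyl member would have the lower barrier holds: the barrier in electronic energy above the separated molecules at ωB97M-V/def2-TZVP//B3LYP-D3(BJ)/def2-SVP in the gas phase for the methyl member, 5.8 kcal/mol, is higher than that for the trifluoromethyl member, -0.6 kcal/mol. From one member to the other, the barrier in electronic energy above the separated molecules at ωB97M-V/def2-TZVP//B3LYP-D3(BJ)/def2-SVP in the gas phase of the trifluoromethyl member lies 6.4 kcal/mol below that of the methyl member. The blind forecast of 3.0 kcal/mol for the gap by which the trifluoromethyl member would lie below the other, both barriers taken in electronic energy above the separated molecules at ωB97M-V/def2-TZVP//B3LYP-D3(BJ)/def2-SVP in the gas phase, came out 3.4 kcal/mol too small.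

Next, open each transition state and go through the bonds one at a time. Bond orders are Wiberg bond orders in the IAO basis, at B3LYP-D3(BJ)/def2-SVP. The new group stands on C2. The bond to ask about now is C1-C2, the one that joins C2 to the dipole. The share of its change in bond order that C1-C2 has made at the transition state of the methyl member, 34%, is larger than that at the transition state of the trifluoromethyl member, 26%. What about C7-C3, at the other end of the alkene, and the two forming bonds on average? The two members are about the same in the mean share of their change in bond order that the two forming bonds have made and the share of its change in bond order that C7-C3 has made, all at the transition state. Now stay inside the trifluoromethyl member and compare its two forming bonds. C1-C2 and C7-C3 are about equally far along at the transition state of the trifluoromethyl member. How evenly do the two bonds change in each member? The synchronicity at the transition state of the trifluoromethyl member, 0.99, is larger than that at the transition state of the methyl member, 0.85. And where along the path do you find the saddle points? The transition state is early in both members.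

Then look at where the step ends, at the product ring of each member. The reaction energy in electronic energy between the separate, relaxed molecules of the two sides at ωB97M-V/def2-TZVP//B3LYP-D3(BJ)/def2-SVP in the gas phase for the methyl member, -60.8 kcal/mol, is higher than that for the trifluoromethyl member, -62.4 kcal/mol. And the barriers at the level that gave the geometries? The barrier in electronic energy above the separated molecules at B3LYP-D3(BJ)/def2-SVP in the gas phase for the trifluoromethyl member, -4.7 kcal/mol, is lower than that for the methyl member, 2.3 kcal/mol.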